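How high is the barrier of the step `[CH2:4]=[N+:6]=[N-:5].COc1ccc(/[N:7]=[CH:3]/C)cc1>>COc1ccc([N:7]2[N:5]=[N:6][CH2:4][C@@H:3]2C)cc1`, and which number may carry that name?

Two bonds must form, C4-C3 and N5-N7. C4-N6 drops to a single bond, and C3-N7 drops to a single bond. C3 carries the methyl group and N7 the methoxyphenyl ring, and both groups stay where they are. The formal charges on N6 and N5 are gone in the product, whose new ring holds five atoms as drawn: C4, N6, N5, N7 and C3. At the transition state the reacting atoms form a ring of five atoms. The step drawn here, read from left to right, is a 1,3-dipolar cycloaddition of a diazo compound to an imine.

This step has one saddle point, and several questions stand open about its height. Which kind of energy is quoted? From which starting point is it counted? Where does the path end?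

Unless the sentence names something else, read every energy as electronic energy at ωB97M-V/def2-TZVP on geometries from B3LYP-D3(BJ)/def2-SVP in the gas phase and every barrier as measured from the separated molecules. The calculation finds a barrier of 17.7 kcal/mol in electronic energy above the separated molecules at ωB97M-V/def2-TZVP//B3LYP-D3(BJ)/def2-SVP in the gas phase for this saddle point.

Now the kinds of energy, one by one. Zero-point energy is the vibrational energy that a molecule retains in its lowest vibrational state. With that term included, the step shows a barrier of 19.7 kcal/mol in electronic energy with zero-point energy above the separated molecules at ωB97M-V/def2-TZVP//B3LYP-D3(BJ)/def2-SVP in the gas phase. Next in the sequence comes a barrier of 18.7 kcal/mol in enthalpy above the separated molecules at ωB97M-V/def2-TZVP//B3LYP-D3(BJ)/def2-SVP in the gas phase. Then comes a barrier of 31.4 kcal/mol in free energy (harmonic, 1 atm) above the separated molecules at ωB97M-V/def2-TZVP//B3LYP-D3(BJ)/def2-SVP in the gas phase. The treatment of low modes is the next variable, and here it brings a barrier of 32.0 kcal/mol in free energy (low modes after Grimme, 1 atm) above the separated molecules at ωB97M-V/def2-TZVP//B3LYP-D3(BJ)/def2-SVP in the gas phase. Switching the standard state gives a barrier of 29.5 kcal/mol in free energy (harmonic, 1 M) above the separated molecules at ωB97M-V/def2-TZVP//B3LYP-D3(BJ)/def2-SVP in the gas phase. With both the low-mode treatment and that standard state, the step arrives at a barrier of 30.1 kcal/mol in free energy (low modes after Grimme, 1 M) above the separated molecules at ωB97M-V/def2-TZVP//B3LYP-D3(BJ)/def2-SVP in the gas phase.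

Every figure so far starts from the separated molecules. The two partners also form a complex, a minimum at the reactant end of the path, and that minimum is a starting point of its own. Here the step shows a barrier of 20.3 kcal/mol in electronic energy above the complex of the two partners at ωB97M-V/def2-TZVP//B3LYP-D3(BJ)/def2-SVP in the gas phase. The counterpart of the last free-energy figure is a barrier of 24.4 kcal/mol in free energy (low modes after Grimme, 1 M) above the complex of the two partners at ωB97M-V/def2-TZVP//B3LYP-D3(BJ)/def2-SVP in the gas phase.

How far apart do the two zeros lie? In the calculation, counted from the complex of the two partners the barrier in electronic energy at B3LYP-D3(BJ)/def2-SVP in the gas phase is 3.8 kcal/mol higher than counted from the separated molecules. The depth of the complex is no sharp number here: in a double-zeta basis close partners borrow each other's basis functions, and that lowers both the complex and the transition state by a few kcal/mol against the separated molecules.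

What remains is where the step leads, and that is the product `COc1ccc(N2N=NC[C@@H]2C)cc1`. The step has a -24.8 kcal/mol reaction energy in electronic energy between the minima at the two ends of the path at ωB97M-V/def2-TZVP//B3LYP-D3(BJ)/def2-SVP in the gas phase. The path has a -22.4 kcal/mol reaction energy in electronic energy between the minima at the two ends of the path at B3LYP-D3(BJ)/def2-SVP in the gas phase.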